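On seeing `C[N:3](C)[CH2:9][N:1]=[C:5](N)N` beside `[CH2:9]=[N:1][C:5](N)(N)[N:3](C)C`, the forecaster pictured the dimethylamino nitrogen N3 moving from the methylene carbon C9 to the guanidine carbon C5, with N1 as the bridge. That much can be read off the drawing: C9-N3 breaks, N3-C5 forms, and N3, C9, N1 and C5 make up a ring of four atoms at the transition state.

What would somebody without a computer need to settle next? The forecaster reasoned that a four-centre shift of this kind should suffer from poor orbital overlap. It reasoned that the two amino groups on C5 would steady the positive charge building on that side, and that the methyl groups on N3 would help the departing nitrogen carry negative charge. The forecaster judged that the product should lie above the reactant, since a conjugated guanidine would be given up. The forecaster concluded that the saddle point should therefore sit toward the product side, with a late look. It expected the breaking bond to be stretched considerably, and it expected the forming bond to be the tighter of the two. The barrier, it thought, would be costly but tempered by those helping groups.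

Now to what has to be known, one item at a time. How long is the new bond at the saddle point? The optimised structure has N3-C5 measuring 2.18 Å at the transition state, against N3-C5 measuring 1.48 Å at the product end of the path. On this distance, the blind forecast of 1.95 Å for N3-C5 at the transition state is 0.23 Å shorter than the calculated value.

And the bond that is being given up? It begins with C9-N3 measuring 1.45 Å at the reactant end of the path, and the saddle point shows C9-N3 measuring 2.18 Å at the transition state. The forecast of 2.10 Å for C9-N3 is 0.08 Å shorter than the calculated value and counts as a hit.

Lengths alone do not say how far a bond has come, and for that a measure of bonding is needed. A word on the measure: the bond orders are of Wiberg's kind, in the IAO basis and the charges are IAO charges, at B3LYP-D3(BJ)/def2-SVP. By that measure the ring holds a bond order of 0.34 for N3-C5 at the transition state and a bond order of 0.38 for C9-N3. The two bonds to N1 are the other side of the ring, and there the calculation finds a bond order of 1.16 for C5-N1 and a bond order of 1.57 for C9-N1. Put as progress, N3-C5 stands at 35% of its change in bond order, while C9-N3 stands at 63% of its change in bond order. For the pair, on average the two forming and breaking bonds stand at 49% of their change in bond order. Where on the path does that place the saddle point? The blind forecast that the transition state would be late does not hold: the transition state is central.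

What remains is the height of the climb, and a height needs a convention. Here energies are given in electronic energy at ωB97M-V/def2-TZVP//B3LYP-D3(BJ)/def2-SVP in the gas phase, unless something else is named, and a barrier is counted from the minimum at the reactant end of the path. The two ends of the path are separated by an 18.6 kcal/mol reaction energy in electronic energy between the minima at the two ends of the path at ωB97M-V/def2-TZVP//B3LYP-D3(BJ)/def2-SVP in the gas phase. For the climb itself the computed result is a barrier of 70.3 kcal/mol in electronic energy above the minimum at the reactant end of the path at ωB97M-V/def2-TZVP//B3LYP-D3(BJ)/def2-SVP in the gas phase. As to that figure, the blind forecast of 38.0 kcal/mol for the barrier in electronic energy above the minimum at the reactant end of the path at ωB97M-V/def2-TZVP//B3LYP-D3(BJ)/def2-SVP in the gas phase lies 32.3 kcal/mol under the calculated value.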